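`C[CH:5]=[C:6]=O.CC(C)(C)C[CH:8]=[O:1]`

Which bonds have to be made, and which have to change their order, among C5, C6, C8 and O1 in `C[CH:5]=[C:6]=O.CC(C)(C)C[CH:8]=[O:1]>>CC(C)(C)C[C@H:8]1[C@H:5](C)[C:6](=O)[O:1]1`?

As drawn, from left to right, this step is a [2+2] cycloaddition of a ketene with a carbonyl compound to a beta-lactone.

What does the ketene bring? It is `C[CH:5]=[C:6]=O`. Its chain of three atoms runs from C5 through C6 to a terminal oxygen atom, with a double bond on each side of C6. C5 bears one methyl group and one hydrogen. C6 bears two neighbours, C5 and that oxygen, and carries no hydrogen.

What does the carbonyl compound bring? It is the aldehyde `CC(C)(C)C[CH:8]=[O:1]`. C8 is double-bonded to O1 and bears one hydrogen and a methylene group. That methylene carbon carries a tert-butyl group, one atom away from the reacting carbon.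

Which new bonds are needed? C5-C8 forms and joins the methyl-bearing carbon of the ketene to the aldehyde carbon. C6-O1 forms and joins the middle carbon of the ketene to the aldehyde oxygen. That makes two new bonds, and no bond on the drawn list breaks.

What happens to the double bonds already present? C5-C6 drops to a single bond. C8-O1 drops to a single bond. The terminal oxygen on C6 stays double-bonded to it.

What is new in the product, `CC(C)(C)C[C@H:8]1[C@H:5](C)[C:6](=O)[O:1]1`? It holds a four-membered ring of C5, C6, O1 and C8, closed as a lactone, with the carbonyl group at C6. C5, with its methyl group, and C8, with its methylene group, are now stereocentres, each drawn with a defined configuration.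

B3LYP-D3(BJ)/def2-SVP, gas phase, for energies, geometries and harmonic frequencies alike; in this class two molecules meet at the saddle point, and both barriers count from the separated molecules.

Vibrations keep half a quantum each even at absolute zero: the zero-point energy; its change on the way to the saddle point goes into the barrier.

This reaction's barrier: 17.3 kcal/mol in electronic energy, 19.0 kcal/mol with zero-point energy; the correction is +1.7 kcal/mol.

380 reactions of the class are counted: their median correction is +1.6 kcal/mol, and four of five run from +1.2 kcal/mol to +1.9 kcal/mol.

What to try on a further reaction of the class: add 1.6 kcal/mol, allow a margin of 0.4 kcal/mol; at least four cases in five stayed inside that.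

This reaction's own sum, 18.9 kcal/mol, misses the computed 19.0 kcal/mol by 0.1 kcal/mol: inside the margin.

How often such an estimate holds was counted on some computed cases of the class; for further cases it may hold less often.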